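Which groups sit at the reacting atoms? On the left of `CC[C:4]1=[C:8](c2ccccc2)[O:7][C:2](=[O:10])[C:1]1=[O:3]>>CC[C:4]([C:8](c1ccccc1)=[O:7])=[C:1]=[O:3].[C-:2]#[O+:10]` you find an ethyl group on C4 and a phenyl group on C8.

The step drawn here, read from left to right, is a loss of carbon monoxide from a furan-2,3-dione to an alpha-oxoketene.

What is the reactant? It is a five-membered ring of four carbons and one oxygen. Inside that ring, C4 and C8 share the double bond, and O7 links C8 to C2. C2 and C1 are both carbonyl carbons, C2 carrying O10 and C1 carrying O3, and they are bonded directly to each other. C1 in turn is joined to C4.

Which bonds are gone on the right? O7-C2 breaks, and C2-C1 breaks. Those two bonds are all that tie C2 into the ring. And which bonds are new? You will find none between atoms that were apart: every bond on the right joins atoms already bonded on the left.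

What about the bonds in between? O7-C8 rises to a double bond. C4-C8 drops to a single bond. C1-C4 rises to a double bond.

Now read the two molecules on the right. The alpha-oxoketene is an open chain: C1 stands between C4 and O3 in a ketene unit, and C8 is a ketone carbon attached to C4. The other molecule is carbon monoxide, C2 and O10 alone, drawn with a triple bond, a negative formal charge on C2 and a positive one on O10.

Electronic energies in the gas phase are used throughout; the two levels differ in how the energy is computed, not in the structures: the geometries are those of B3LYP-D3(BJ)/def2-SVP; by reaction energy is meant the difference between the separate, relaxed molecules of the two sides. At B3LYP-D3(BJ)/def2-SVP this step's reaction energy is 24.1 kcal/mol; at ωB97M-V/def2-TZVP it is 16.0 kcal/mol: the reaction energy shifts by -8.1 kcal/mol. Within the class, over 350 counted steps, the median shift is -8.0 kcal/mol and eight of ten fall between -8.7 kcal/mol and -6.3 kcal/mol; this step, one of those counted, lies inside that span. With a further step of this class in hand, the estimate of the reaction energy at ωB97M-V/def2-TZVP is the value at B3LYP-D3(BJ)/def2-SVP less 8.0 kcal/mol, usually to within 1.7 kcal/mol, as far as that span reaches from the median; such a margin covers the move from one level to the other and says nothing of the error left at the second. Applied to this step, the rule turns 24.1 kcal/mol into 16.1 kcal/mol (less 8.0 kcal/mol), against 16.0 kcal/mol at ωB97M-V/def2-TZVP, a gap of 0.1 kcal/mol, inside the margin.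

How often such an estimate holds was counted on some computed cases of the class; for further cases it may hold less often.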